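Start at the reactant end of the path, where every bond is still as drawn, and read the step as a scheme: `[CH:4]#[N+:7][NH-:9].c1cc([C:1]#[CH:2])ccn1>>c1cc(-[c:1]2[nH:9][n:7][cH:4][cH:2]2)ccn1`. As drawn, from left to right, this step is a 1,3-dipolar cycloaddition of a nitrile imine to an alkyne.

One partner, `[CH:4]#[N+:7][NH-:9]`, is a chain of three heavy atoms: C4 carries one hydrogen and is triple-bonded to N7, N7 carries the positive charge, and N9 carries the negative charge and one hydrogen. The other partner, `c1cc([C:1]#[CH:2])ccn1`, is a pyridine ring with a carbon-carbon triple bond on it, placed opposite the ring nitrogen. In that triple bond, C1 is the carbon joined to the ring, and C2 is the end carbon with its hydrogen.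

The product, `c1cc(-[c:1]2[nH:9][n:7][cH:4][cH:2]2)ccn1`, has a new five-membered ring made of C1, N9, N7, C4 and C2, and the pyridine ring hangs on it at C1. N9, C4 and C2 each keep their hydrogen. To get there, two bonds form: C4-C2 joins the end carbon of the triple bond to the carbon end of the chain, and N9-C1 joins the nitrogen end of the chain to the carbon that bears the pyridine ring. Three atoms of the new ring come from one partner and two from the other, so the ring closes by joining the ends of the one to the ends of the other. The pyridine ring is drawn the same on both sides.

A chemist planning this step wants a height and a place on the path. For the energies, barriers are counted from the complex of the two partners; unless something else is named they are given in electronic energy, in the gas phase, at B3LYP-D3(BJ)/def2-SVP. Throughout, by bond order is meant the Wiberg bond order in the IAO basis.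

Look at the gaps between C4 and C2 and between N9 and C1, the pairs of atoms that have to join. 2% into the stretch of the path in which the bonds change, the electronic energy at B3LYP-D3(BJ)/def2-SVP in the gas phase stands at 7.2 kcal/mol above the complex of the two partners; C4-C2 is 2.57 Å long (bond order 0.09), N9-C1 is 2.67 Å long (0.06).

Where does the transition state lie? The transition state lies at 19% of the stretch of the path in which the bonds change.

How high does the path stand there? The calculation gives a barrier in electronic energy above the complex of the two partners at B3LYP-D3(BJ)/def2-SVP in the gas phase that comes to 9.9 kcal/mol. Beside it stands a barrier in electronic energy above the complex of the two partners at ωB97M-V/def2-TZVP//B3LYP-D3(BJ)/def2-SVP in the gas phase that comes to 11.4 kcal/mol.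

How far have the bond changes come at that top? Judged by how far the bond changes have come at the transition state, 15% on average (under 40% early, over 60% late), the transition state is early; the per cent of the stretch says where it lies on the way, which is another measure. The path runs in one stage.

Back to the same two pairs, C4 with C2 and N9 with C1. 25% into the stretch of the path in which the bonds change, the electronic energy at B3LYP-D3(BJ)/def2-SVP in the gas phase stands at 9.4 kcal/mol above the complex of the two partners; C4-C2 is 2.21 Å long (bond order 0.33), N9-C1 is 2.46 Å long (0.21). At 25% of that stretch the path is not yet at its end: the energy there lies 115.0 kcal/mol above the minimum at the product end of the path. For the step as a whole, the calculation arrives at a reaction energy in electronic energy between the minima at the two ends of the path at B3LYP-D3(BJ)/def2-SVP in the gas phase that comes to -105.6 kcal/mol.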